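In `Clc1ccccc1[C:5]([CH:7]=[C:8]=[O:9])=[O:2].C[C:3](C(F)(F)F)=[O:1]>>C[C@@:3]1(C(F)(F)F)[O:2][C:5](c2ccccc2Cl)=[CH:7][C:8](=[O:9])[O:1]1`, the carbon C3 of the ketone carries a methyl group and a trifluoromethyl group, and it is doubly bound to O1. The other partner, `[O:9]=[C:8]=[CH:7][C:5](=[O:2])c1ccccc1Cl`, carries a single hydrogen on C7, and that carbon stands between the carbonyl carbon C5 and the ketene carbon C8. C5 bears O2 and a phenyl ring with a chlorine atom next to the point of attachment, while C8 bears O9 at the end of the cumulated unit.

What has to happen to connect these two molecules? The product `C[C@:3]1(C(F)(F)F)[O:1][C:8](=[O:9])[CH:7]=[C:5](c2ccccc2Cl)[O:2]1` answers from its connectivity alone. Its ring has six members, O1, C3, O2, C5, C7 and C8, so four ring atoms come from the ketene partner and two from the ketone. Two new bonds appear in the drawing, O2-C3 and C8-O1, and each of them joins the partners. C3 ends with four single bonds, to the methyl group, the trifluoromethyl group, O1 and O2, and the product is drawn as one enantiomer at that centre.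

The remaining changes lie within the partners. C3-O1 drops to a single bond. O2-C5 drops to a single bond, C5-C7 rises to a double bond, and C7-C8 drops to a single bond. The ring of the product thus holds a carbon-carbon double bond with the chlorophenyl group on C5 and the hydrogen on C7. O9 stands outside the ring, doubly bound to C8, so C8 is the carbonyl carbon of a ring ester whose other oxygen is O1.

The drawing fixes which bonds change. It leaves open the height of the saddle point on the way from the complex of the two partners to the product. How high is it?

Energies are electronic, at B3LYP-D3(BJ)/def2-SVP; the barrier is counted from the complex of the two partners; each number in a solvent rests on single points at the gas-phase geometries and is set against the gas phase; 0.5 kcal/mol or less counts as about the same. The calculation finds a barrier of 5.4 kcal/mol in the gas phase for this step. The conductor-like model raises the barrier by 1.3 kcal/mol in acetonitrile and raises it by 0.7 kcal/mol in toluene. SMD raises the barrier by 0.8 kcal/mol in acetonitrile and raises it by 0.3 kcal/mol in toluene: the second counts as about the same as in the gas phase. Which of the two continuum models is used, the conductor-like one or SMD, moves the barrier by no more than 0.5 kcal/mol for either solvent. By charge is meant the IAO charge. The labelled atoms are O1 and C3 of the ketone and O2, C5, C7, C8 and O9 of the ketene partner; at them O2-C3 and C8-O1 form, C5-C7 rises to a double bond, O2-C5, C7-C8 and C3-O1 each drop to a single bond, and O9-C8 is drawn double on both sides. The labelled atoms bear about as much charge, whatever its sign, at the transition state as at the reactant end of the path. Take 100 steps computed alike whose labelled atoms bear about as much charge, signs aside, at the transition state: acetonitrile in the conductor-like model lowers the barrier in 47 of them, leaves it about the same in 35 and raises it in 18; this step is among the 18 with the higher barrier; in SMD acetonitrile raises this step's barrier.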